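`CC(=O)[N-:5]/[N+:9](C)=[N:8]/C.C[CH:2]=[CH2:7]`

Two bonds have to be made: N8-C2 forms and N5-C7 forms. Nothing has to be broken outright, but N8-N9 drops to a single bond and C2-C7 drops to a single bond. Is that really all the drawn reaction demands? Check it against the whole equation, `CC(=O)[N-:5]/[N+:9](C)=[N:8]/C.C[CH:2]=[CH2:7]>>CC(=O)[N:5]1[N:9](C)[N:8](C)[C@H:2](C)[CH2:7]1`.

Now the atoms themselves. In `CC(=O)[N-:5]/[N+:9](C)=[N:8]/C` a chain of three nitrogen atoms runs from N5, which bears an acetyl group and a formal negative charge, through N9, which bears a methyl group and a formal positive charge, to N8, which bears the other methyl group. In `C[CH:2]=[CH2:7]` C2 bears a methyl group and C7 is the methylene end. The labels send C2 to N8 and C7 to N5. N9 stays between N5 and N8 and takes part in neither new bond. The new ring in `CC(=O)[N:5]1[N:9](C)[N:8](C)[C@H:2](C)[CH2:7]1` runs N5, N9, N8, C2, C7 and back to N5, and C2 is a stereocentre as drawn. Both formal charges are gone. The drawn product is a five-membered ring of three nitrogen atoms and two carbon atoms. The transition state in the calculation has the endo shape.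

So much can be read without any calculation. What cannot? Where on the path does the transition state lie? How high is it? Do the two new bonds change together or one after the other? And what has become of them at the product end?

Any number needs a convention behind it, and here energies are given in electronic energy at B3LYP-D3(BJ)/def2-SVP in the gas phase, unless something else is named, and a barrier is counted from the complex of the two partners. Any claim about a bond needs a definition as well: charges are IAO charges and bond orders are Wiberg bond orders in the IAO basis.

The saddle point is the place to start. On this reaction's path, the transition state comes at 55% of the stretch of the path in which the bonds change. What is there to look at in the molecule at that spot? The two forming bonds, N8-C2 and N5-C7, each as a distance and as a bond order, and the energy beside them: at 55% of the stretch of the path in which the bonds change the electronic energy at B3LYP-D3(BJ)/def2-SVP in the gas phase is 15.5 kcal/mol above the complex of the two partners, with N8-C2 at 2.17 Å (bond order 0.38), N5-C7 at 2.08 Å (0.39). How is that position to be judged? Judged by how far the bond changes have come, the transition state is early. Does either new bond stand in front at this spot? At the transition state, N5-C7 and N8-C2 are about equally far along.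

How high is the climb, stated as a number of its own? The calculation arrives at a barrier in electronic energy above the complex of the two partners at B3LYP-D3(BJ)/def2-SVP in the gas phase that comes to 15.5 kcal/mol. Is one number enough for that height? A second estimate stands beside it, a barrier in electronic energy above the complex of the two partners at ωB97M-V/def2-TZVP//B3LYP-D3(BJ)/def2-SVP in the gas phase that comes to 21.3 kcal/mol.

A single place on the path cannot answer the question about the whole stretch, and so each bond has to be followed on its own. N8-C2 is half changed at 63% of the stretch of the path in which the bonds change, and N5-C7 is half changed at 62% of that stretch. Is there any break in the course of these changes, any pause between them? Along the path the bonds change in one stage.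

What remains is the product end of the stretch, where the ring is closed and the same two distances can be read once more: at 99% of the stretch of the path in which the bonds change the electronic energy at B3LYP-D3(BJ)/def2-SVP in the gas phase is 19.0 kcal/mol below the complex of the two partners, with N8-C2 at 1.59 Å (bond order 0.92), N5-C7 at 1.55 Å (0.93).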